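`N#Cc1ccc([C:6]2=[C:2](C(F)(F)F)[CH2:8][O:1][C:3](=O)[CH2:7]2)cc1`

Bonds C7-C3 and C8-O1 are your starting point in `N#Cc1ccc([C:6]2=[C:2](C(F)(F)F)[CH2:8][O:1][C:3](=O)[CH2:7]2)cc1>>N#Cc1ccc([C:6]([C:2](C(F)(F)F)=[CH2:8])=[CH2:7])cc1.O=[C:3]=[O:1]`: which have to be made, and which broken? The step drawn here, read from left to right, is a retro-hetero-Diels-Alder loss of carbon dioxide from a 3,6-dihydro-2-pyranone to a diene. Both of these bonds break, and no new bond forms between atoms that were apart. What does the reactant look like? It is a six-membered ring of C6, C2, C8, O1, C3 and C7, with a double bond between C6 and C2. C3 is the carbonyl carbon of the ester group: it carries a doubly bonded oxygen outside the ring, a single bond to O1 and a single bond to C7. C7 and C8 are methylene carbons; C7 links C3 to C6, and C8 links O1 to C2. What sits on the two alkene carbons? C6 bears a benzene ring with a cyano group in the para position, and C2 bears a trifluoromethyl group. Now look at the right-hand side. In the small product, O1-C3 rises to a double bond, and you have carbon dioxide, with C3 between its two oxygens. In the large product, C7-C6 rises to a double bond, C2-C8 rises to a double bond, and C6-C2 drops to a single bond. Your diene runs from the methylene end C7 through C6 and C2 to the methylene end C8. Every barrier here is an electronic energy at B3LYP-D3(BJ)/def2-SVP; every barrier is taken from the reactant at its lowest located minimum; every structure stays as optimised in the gas phase; a solvent model changes the energy alone. For this step the calculation gives a barrier of 38.1 kcal/mol in a conductor-like polarizable continuum model of acetonitrile and of 38.8 kcal/mol in the SMD (solvation model based on density) continuum model of acetonitrile; that makes a shift of +0.7 kcal/mol. In the class as counted, 493 steps, eight of ten shifts lie from +0.3 kcal/mol to +1.1 kcal/mol, around a median of +0.7 kcal/mol; this step is one of the counted; it lies within that span. As for a further step of this class, the barrier in the conductor-like model of acetonitrile plus 0.7 kcal/mol serves as the estimate of the one in the SMD model of acetonitrile, in most cases within 0.4 kcal/mol (so far does the span reach from its median); the margin takes up the spread of the shift: how near a continuum model comes to a real solvent is another matter; more than half of the median shift is margin here (0.4 kcal/mol of 0.7 kcal/mol): the direction carries to a further step, the size much less so. Put to this step, the rule gives 38.1 kcal/mol plus 0.7 kcal/mol, or 38.8 kcal/mol: to the tenth the barrier computed in the SMD model of acetonitrile; without the 0.7 kcal/mol of the rule the gap is 0.7 kcal/mol.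

How often such an estimate holds was counted on some computed cases of the class; for further cases it may hold less often.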